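I start with what is drawn: `C1CC([C:6]([CH:10]=[C:2]=[O:9])=[O:8])C1.C[C:3]#[CH:7]>>C[c:3]1[o:8][c:6](C2CCC2)[cH:10][c:2](=[O:9])[cH:7]1`. The ketene carbon C2 carries O9 and is joined to C10. C10 is joined to C6. C6 carries the carbonyl oxygen O8 and the cyclobutyl group. In the alkyne, C3 carries the methyl group and C7 carries a hydrogen. I read off two new bonds: O8-C3 forms and C2-C7 forms. The product holds a six-membered ring. That much is fixed, and I commit to it.

The step drawn here, read from left to right, is a [4+2] cycloaddition of an alpha-oxoketene with an alkyne to a 4H-pyran-4-one.

What would one expect from the structures alone? The forecaster reasoned that the ketene carbon was strongly electrophilic. It reasoned that the oxygen terminus would carry a low reorganization cost. The forecaster thought alkynes poorer partners than alkenes. The methyl group should add only a small activation. The cyclobutyl group was thought to be a spectator. The forecaster expected a barrier below that of a parent alkyne cycloaddition.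

And the energy of the whole step? The forecaster argued that two new bonds would replace two pi bonds. It reasoned that the cumulated ketene would be consumed and that the triple bond would relax to a double bond. The conjugated product ring should add further driving force. The forecaster concluded that the step would be strongly downhill, well beyond an ordinary cycloaddition.

Now I need a real number, so I fix the convention. Unless something else is named, an energy here is an electronic energy at ωB97M-V/def2-TZVP on geometries from B3LYP-D3(BJ)/def2-SVP in the gas phase, and a barrier is counted from the separated molecules.

I begin with the bare electronic energy. The calculation gives a 19.8 kcal/mol barrier in electronic energy above the separated molecules at ωB97M-V/def2-TZVP//B3LYP-D3(BJ)/def2-SVP in the gas phase. On this climb, the blind forecast of 21.0 kcal/mol for the barrier in electronic energy above the separated molecules at ωB97M-V/def2-TZVP//B3LYP-D3(BJ)/def2-SVP in the gas phase came out 1.2 kcal/mol too high, which counts as a hit.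

Next I bring in zero-point energy. I write down a 20.9 kcal/mol barrier in electronic energy with zero-point energy above the separated molecules at ωB97M-V/def2-TZVP//B3LYP-D3(BJ)/def2-SVP in the gas phase.

The enthalpy of activation is the heat content of the saddle point minus that of the separated molecules, with zero-point and thermal motion included. Here I note a 20.3 kcal/mol barrier in enthalpy above the separated molecules at ωB97M-V/def2-TZVP//B3LYP-D3(BJ)/def2-SVP in the gas phase.

Now free energy, in its harmonic form. I reach a 32.2 kcal/mol barrier in free energy (harmonic, 1 atm) above the separated molecules at ωB97M-V/def2-TZVP//B3LYP-D3(BJ)/def2-SVP in the gas phase. Going from electronic energy to free energy (harmonic, 1 atm) at B3LYP-D3(BJ)/def2-SVP in the gas phase raises the barrier, counted from the separated molecules, by 12.4 kcal/mol.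

The low modes are the next thing to settle. Treating them separately, I arrive at a 32.8 kcal/mol barrier in free energy (low modes after Grimme, 1 atm) above the separated molecules at ωB97M-V/def2-TZVP//B3LYP-D3(BJ)/def2-SVP in the gas phase.

Last comes the standard state. The harmonic route lands on a 30.3 kcal/mol barrier in free energy (harmonic, 1 M) above the separated molecules at ωB97M-V/def2-TZVP//B3LYP-D3(BJ)/def2-SVP in the gas phase. The other low-mode treatment stands at a 30.9 kcal/mol barrier in free energy (low modes after Grimme, 1 M) above the separated molecules at ωB97M-V/def2-TZVP//B3LYP-D3(BJ)/def2-SVP in the gas phase.

Where does the step lead? The path has a reaction energy in electronic energy between the minima at the two ends of the path at B3LYP-D3(BJ)/def2-SVP in the gas phase that comes to -57.6 kcal/mol. I record a reaction energy in electronic energy between the minima at the two ends of the path at ωB97M-V/def2-TZVP//B3LYP-D3(BJ)/def2-SVP in the gas phase that comes to -54.0 kcal/mol. The two sides show a reaction energy in electronic energy between the separate, relaxed molecules of the two sides at ωB97M-V/def2-TZVP//B3LYP-D3(BJ)/def2-SVP in the gas phase that comes to -58.7 kcal/mol. The blind forecast of -63.0 kcal/mol for the reaction energy in electronic energy between the separate, relaxed molecules of the two sides at ωB97M-V/def2-TZVP//B3LYP-D3(BJ)/def2-SVP in the gas phase came out 4.3 kcal/mol too low.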